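Reading the drawing first: `[H]/N=[C:8](/C)[N:9](C)C.N[N:3]=[CH2:5]>>[H]/N=[C:8](/C)[N:3](N)[CH2:5][N:9](C)C`. On the left, C8 carries a methyl group, an imine nitrogen with its hydrogen, and N9, and N9 bears two methyl groups; in the other molecule, the methylene end C5 is double-bonded to N3, and N3 carries an amino group. The steps classed with this one are steps that start from two molecules, taken from a public data set and computed anew; they share one pattern of bonds with it: two carbon-nitrogen bonds form, a carbon-nitrogen bond breaks and a carbon-nitrogen double bond becomes a single bond. In the steps of one class the same bonds change and the same ones share an atom; the members have at most 10 non-hydrogen atoms. The first molecule is an amidine, the other the hydrazone of formaldehyde. Each is drawn with no formal charge. Four atoms react: N9 and C8 of the amidine, N3 and C5 of the hydrazone. N9-C8 breaks, which parts the dimethylamino nitrogen from the amidine carbon. N9-C5 is a new bond, joining that nitrogen to the methylene carbon of the hydrazone. C8-N3 is the other new bond, joining the amidine carbon to the hydrazone nitrogen that carries the amino group. C5-N3 drops to a single bond. At the saddle point N9, C8, N3 and C5 form a ring of four atoms. The product is `[H]/N=[C:8](/C)[N:3](N)[CH2:5][N:9](C)C`: N3 bears C8, C5 and the amino group, C5 is a methylene bridge between N3 and N9, and C8 bears N3 in place of N9. The two barriers are taken from the separated molecules; one level serves throughout, B3LYP-D3(BJ)/def2-SVP, for geometries and harmonic frequencies too; free energies are for ideal gases at 1 atm each, 298.15 K; in this class two molecules meet at the saddle point. Three terms lead from the electronic barrier to the free energy of activation: zero-point energy, thermal enthalpy, and minus the temperature times the entropy, each as a change. This step has an electronic barrier of 45.7 kcal/mol; in free energy it stands at 61.5 kcal/mol: a correction of +15.8 kcal/mol. The entropy term alone comes to +15.0 kcal/mol: at the saddle point two molecules move as one unit, and free motion has turned into vibration. 102 of this class's steps give a median correction of +13.9 kcal/mol; their middle four fifths span +12.0 kcal/mol to +15.1 kcal/mol; the step told here lies over that range. With 13.9 kcal/mol added, the electronic barrier met the barrier in free energy within 1.9 kcal/mol in at least four of five counted steps; the same serves for a further step of the class. Applied here the rule yields 59.6 kcal/mol, the calculation 61.5 kcal/mol; that leaves 1.9 kcal/mol, which is inside the margin; the margin is the greater distance from the median to an end of the range, so a step past the end nearer the median may still fall inside it.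

How often such an estimate holds was counted on some computed cases of the class; for further cases it may hold less often.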